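What is the barrier of the step `COc1ccccc1-c1ccc2c(c1)C(C[S@@+]([O-])C[CH:8]=[CH2:2])=CC(C)(C)N2.C1CCCC(C1)[C:3]#[N+:9][O-:7]>>COc1ccccc1-c1ccc2c(c1)C(C[S@@+]([O-])C[C@@H:8]1[CH2:2][C:3](C3CCCCC3)=[N:9][O:7]1)=CC(C)(C)N2`, and how long are the forming bonds C2-C3 and C8-O7 at the saddle?

On seeing the structures, the forecaster thought that the cyclohexyl nitrile oxide would add across an unactivated terminal alkene. The forecaster had the drawings, the bonds that change, the method and the questions, and no number. As drawn, C3 carries the cyclohexyl ring and is bonded to N9, and N9 is bonded to O7. C2 is the terminal methylene carbon of the substrate's alkene, and C8 is its neighbour. In the product, C2-C3 and C8-O7 are new bonds, C2-C8 becomes single, C3-N9 goes from triple to double, and a ring closes through C2, C3, N9, O7 and C8.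

The forecaster reasoned that the sulfinyl group would act on the alkene only through a mild inductive pull, with a methylene between them. It assumed the usual intrinsic electronic barrier for additions of this type as its base. The forecaster judged that the substrate was large and polarizable. It expected the sulfinyl group and the amine hydrogen to interact with the oxygen of the nitrile oxide and with the cyclohexyl ring. Dispersion and electrostatic contacts should stabilise the transition state relative to the separate molecules. The forecaster concluded that these contacts would bring the barrier below its base value.

For the geometry, the forecaster reasoned that a strongly exothermic step should have an early transition state. It pictured a moderately asynchronous one. It expected the carbon-carbon bond to be the further formed, since C3 and C2 should carry the largest orbital coefficients. It expected C8-O7 to be the longer contact, because the substituted carbon C8 should make the approach of O7 harder.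

In kind, the step is a cycloaddition of a nitrile oxide to a terminal alkene. The neural network potential OrbMol v2 gave the geometries and energies. The potential mimics ωB97M-V with def2-TZVPD. A small network taught on related steps at the potential's target DFT level corrected geometries and energies alike. The zero is the separated molecules, in gas-phase electronic energy. The drawn equation comes with a reaction energy of -49.4 kcal/mol between the separate, relaxed molecules of the two sides. For the step itself, the calculation arrives at a 10.9 kcal/mol barrier. The blind guess of 9.0 kcal/mol for the barrier ended up 1.9 kcal/mol too low. One starting conformer underlies the barrier.

Next come the bonds in the saddle-point structure. The charges and the Wiberg bond orders are those of GFN2-xTB. The forming bonds show a C2-C3 bond order of 0.28 in the transition structure and a C8-O7 bond order of 0.18. Beside them stand a C2-C8 bond order of 1.66, a C3-N9 bond order of 2.11 and an N9-O7 bond order of 1.35. Between the partners, the substrate has given up electron density at the transition state, and the cyclohexyl nitrile oxide has taken up electron density at the transition state.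

The new ring has C2-C3 of length 1.51 Å at the end of the path and C8-O7 measuring 1.44 Å at the end of the path. Now the distances at the transition state. The carbon-carbon contact has a C2-C3 separation of 2.15 Å at the transition state. The guess of 2.25 Å for C2-C3 proved 0.10 Å too long. The carbon-oxygen contact has C8-O7 measuring 2.30 Å in the transition structure. The forecast of 2.42 Å for C8-O7 proved 0.12 Å too long.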